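A ring of four reacting atoms at the saddle point is where the bonds of this step change, and the reaction is drawn as `C[C:8](=O)[OH:1].CC(N)=[C:3]=[NH:9]>>C/C(N)=[C:3](\[NH:9][C:8](C)=O)[OH:1]`. The class of this step gathers steps that start from two molecules, drawn from a public data set and recomputed at one level, in each of which, as here, a carbon-nitrogen bond forms, a carbon-oxygen bond forms, a carbon-oxygen bond breaks and a carbon-nitrogen double bond becomes a single bond. Of a structure only the changing bonds, and which of them have an atom in common, decide on membership; 10 non-hydrogen atoms is the largest member's size. One molecule, `C[C:8](=O)[OH:1]`, is acetic acid: its carbonyl carbon C8 carries a methyl group, a doubly bonded oxygen and the hydroxyl oxygen O1, which bears one hydrogen. The other molecule, `CC(N)=[C:3]=[NH:9]`, is a ketenimine: C3 stands in the middle of a cumulated chain, doubly bonded on one side to N9, which bears one hydrogen, and on the other side to a carbon that carries a methyl group and an amino group. Two bonds form: N9-C8 joins the nitrogen of the ketenimine to the carbonyl carbon of the acid, and C3-O1 joins the central carbon of the chain to the hydroxyl oxygen. C8-O1 breaks, which takes the hydroxyl oxygen off the carbonyl carbon. N9-C3 drops to a single bond. New in the product `C/C(N)=[C:3](\[NH:9][C:8](C)=O)[OH:1]` are the amide link at N9, whose nitrogen now bears C8, C3 and one hydrogen, and the enol hydroxyl group at C3, which now bears N9, O1 and a double bond to the carbon with the methyl and amino groups. In this class two molecules meet at the saddle point; level, geometries and harmonic frequencies: B3LYP-D3(BJ)/def2-SVP; ideal gases, 298.15 K, 1 atm each; barriers count from the separated molecules. A free energy of activation holds more than the electronic barrier: the changes in zero-point energy and thermal enthalpy, and the entropy change times minus the temperature. For this step the calculation gives 41.0 kcal/mol in electronic energy and 54.1 kcal/mol in free energy: its correction is +13.1 kcal/mol. Taken alone the entropy term amounts to +13.5 kcal/mol; joining two freely moving molecules into one unit at the saddle point trades translation and rotation for vibration. The class is counted over 65 steps: their median correction is +12.3 kcal/mol, and four in five of them fall between +10.7 kcal/mol and +14.0 kcal/mol; the step told here lies inside that range. To estimate a further step of this class, add 12.3 kcal/mol to its electronic barrier and expect to be within 1.7 kcal/mol, as for at least four in five counted steps. On this step the rule predicts 53.3 kcal/mol, the calculation finds 54.1 kcal/mol, 0.8 kcal/mol away, inside the margin.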